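Start with the groups in `N#CC[N:9]=[N+:3]=[N-:1].N#C[C:4](C#N)=[CH2:5]>>N#CC[N:9]1[N:3]=[N:1][CH2:5][C:4]1(C#N)C#N`: N9 carries a cyanomethyl group, C4 carries two cyano groups, and C5 is a bare methylene end. What has to change? N9-C4 and N1-C5 form, C4-C5 drops to a single bond, and N9-N3 drops to a single bond. Your product, `N#CCN1N=NCC1(C#N)C#N`, holds a ring of five atoms.

As drawn, from left to right, this step is a 1,3-dipolar cycloaddition of an azide to an alkene.

What would you reason from these structures alone? The forecaster reasoned that the two cyano groups would polarize the alkene strongly. It thought the cyanomethyl group would dull the azide slightly. The forecaster expected the addition to be strongly accelerated all the same. It pictured asynchronous bond formation, and it reasoned that this would ease the barrier as well. The forecaster argued that two new sigma bonds would replace one carbon-carbon pi bond and the azide pi system, so the step should release energy.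

So how high is the climb? The level is ωB97M-V/def2-TZVP//B3LYP-D3(BJ)/def2-SVP in the gas phase, the energies are given in electronic energy and a barrier is counted from the separated molecules, unless something else is named. The calculation gives a barrier that comes to 19.4 kcal/mol in electronic energy above the separated molecules at ωB97M-V/def2-TZVP//B3LYP-D3(BJ)/def2-SVP in the gas phase. The blind forecast of 14.0 kcal/mol for the barrier in electronic energy above the separated molecules at ωB97M-V/def2-TZVP//B3LYP-D3(BJ)/def2-SVP in the gas phase turned out 5.4 kcal/mol too low.

Now change the kind of energy. Zero-point energy is the vibrational energy a molecule keeps even at absolute zero. With it you arrive at a barrier that comes to 20.4 kcal/mol in electronic energy with zero-point energy above the separated molecules at ωB97M-V/def2-TZVP//B3LYP-D3(BJ)/def2-SVP in the gas phase.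

And enthalpy? Next comes a barrier that comes to 19.9 kcal/mol in enthalpy above the separated molecules at ωB97M-V/def2-TZVP//B3LYP-D3(BJ)/def2-SVP in the gas phase.

Now for free energy. Here you meet a barrier that comes to 32.5 kcal/mol in free energy (harmonic, 1 atm) above the separated molecules at ωB97M-V/def2-TZVP//B3LYP-D3(BJ)/def2-SVP in the gas phase. Change both the low modes and the standard state and you have a barrier that comes to 31.4 kcal/mol in free energy (low modes after Grimme, 1 M) above the separated molecules at ωB97M-V/def2-TZVP//B3LYP-D3(BJ)/def2-SVP in the gas phase.

What happens if you keep the geometries and change the level? The barrier in electronic energy above the separated molecules in the gas phase, always with the saddle point and the minima on both sides as optimised at B3LYP-D3(BJ)/def2-SVP, comes to 13.2 kcal/mol at B3LYP-D3(BJ)/def2-SVP, 18.9 kcal/mol at B3LYP/6-31G(d), 21.2 kcal/mol at M06-2X/def2-TZVP, 17.0 kcal/mol at ωB97X-D/def2-SVP and 19.4 kcal/mol at ωB97M-V/def2-TZVP.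

That leaves a continuum solvent model. At B3LYP-D3(BJ)/def2-SVP, in electronic energy, a conductor-like polarizable continuum model of acetonitrile in place of the gas phase raises the barrier, counted from the separated molecules, by 1.5 kcal/mol.

Where does the step lead? The path ends with a -15.4 kcal/mol reaction energy in electronic energy between the minima at the two ends of the path at ωB97M-V/def2-TZVP//B3LYP-D3(BJ)/def2-SVP in the gas phase. The two sides give a -20.9 kcal/mol reaction energy in electronic energy between the separate, relaxed molecules of the two sides at ωB97M-V/def2-TZVP//B3LYP-D3(BJ)/def2-SVP in the gas phase. The blind forecast of -30.0 kcal/mol for the reaction energy in electronic energy between the separate, relaxed molecules of the two sides at ωB97M-V/def2-TZVP//B3LYP-D3(BJ)/def2-SVP in the gas phase turned out 9.1 kcal/mol too low.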